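Start with what you can read off the drawing. In `O=c1o[cH:6][cH:4][cH:2][cH:7]1`, C6 sits beside the ring oxygen and C7 sits beside the carbonyl carbon. In `C[C:9]#[C:5]C(F)(F)F`, C9 carries the methyl group and C5 carries the trifluoromethyl group. The step as drawn is `O=c1o[cH:6][cH:4][cH:2][cH:7]1.C[C:9]#[C:5]C(F)(F)F>>C[C:9]1=[C:5](C(F)(F)F)[C@H:6]2OC(=O)[C@@H:7]1[CH:2]=[CH:4]2`.

The step drawn here, read from left to right, is a Diels-Alder reaction of a 2-pyrone with an alkyne.

Which bonds have to form? Two new bonds must form, C7-C9 and C6-C5, and C2-C4 rises to a double bond, while C2-C7 and C4-C6 drop to single bonds and C5-C9 drops from a triple to a double bond.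

What would you expect from these structures alone? The forecaster reasoned that the pyrone ring must give up some stabilisation. It thought that the trifluoromethyl group would make the alkyne a reasonable partner for the ring. It judged that the methyl group would counteract this slightly. For the energy of the whole step, the forecaster reasoned that trading two pi bonds for two sigma bonds would release energy. It argued that the lost ring stabilisation and the cost of the bridged product would offset much of that gain.

Now for the numbers, and first the convention: unless something else is named, an energy here is an electronic energy at ωB97M-V/def2-TZVP on geometries from B3LYP-D3(BJ)/def2-SVP in the gas phase, and a barrier is counted from the separated molecules. How high is the climb? The calculation finds a 20.1 kcal/mol barrier in electronic energy above the separated molecules at ωB97M-V/def2-TZVP//B3LYP-D3(BJ)/def2-SVP in the gas phase. On the height of this saddle point, the blind forecast of 25.0 kcal/mol for the barrier in electronic energy above the separated molecules at ωB97M-V/def2-TZVP//B3LYP-D3(BJ)/def2-SVP in the gas phase lies 4.9 kcal/mol over the calculated value.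

Now change the kind of energy. Zero-point energy brings you to a 21.0 kcal/mol barrier in electronic energy with zero-point energy above the separated molecules at ωB97M-V/def2-TZVP//B3LYP-D3(BJ)/def2-SVP in the gas phase. The enthalpy of activation is the enthalpy of the saddle point minus the enthalpy of the separated molecules. In that kind of energy you have a 20.4 kcal/mol barrier in enthalpy above the separated molecules at ωB97M-V/def2-TZVP//B3LYP-D3(BJ)/def2-SVP in the gas phase. Free energy then gives a 33.9 kcal/mol barrier in free energy (harmonic, 1 atm) above the separated molecules at ωB97M-V/def2-TZVP//B3LYP-D3(BJ)/def2-SVP in the gas phase. Going from electronic energy to free energy (harmonic, 1 atm) at B3LYP-D3(BJ)/def2-SVP in the gas phase raises the barrier, counted from the separated molecules, by 13.8 kcal/mol. Change the treatment of the low modes and you have a 34.5 kcal/mol barrier in free energy (low modes after Grimme, 1 atm) above the separated molecules at ωB97M-V/def2-TZVP//B3LYP-D3(BJ)/def2-SVP in the gas phase. Keep the harmonic modes, change the standard state, and you have a 32.0 kcal/mol barrier in free energy (harmonic, 1 M) above the separated molecules at ωB97M-V/def2-TZVP//B3LYP-D3(BJ)/def2-SVP in the gas phase. Change both and you have a 32.6 kcal/mol barrier in free energy (low modes after Grimme, 1 M) above the separated molecules at ωB97M-V/def2-TZVP//B3LYP-D3(BJ)/def2-SVP in the gas phase.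

What if you keep the geometries and change the method? With the saddle point and the minima on both sides kept as optimised at B3LYP-D3(BJ)/def2-SVP, the barrier in electronic energy above the separated molecules in the gas phase comes to 16.1 kcal/mol at B3LYP-D3(BJ)/def2-SVP, 15.3 kcal/mol at B3LYP-D3(BJ)/6-31G(d), 20.6 kcal/mol at M06-2X/def2-TZVP, 13.8 kcal/mol at PBE0-D3(BJ)/def2-SVP and 20.1 kcal/mol at ωB97M-V/def2-TZVP. Taking the methods in turn, in electronic energy in the gas phase, the change from B3LYP-D3(BJ)/def2-SVP to B3LYP-D3(BJ)/6-31G(d)//B3LYP-D3(BJ)/def2-SVP moves the barrier, counted from the separated molecules, by 0.8 kcal/mol, which counts as about the same. Next, in electronic energy in the gas phase, the change from B3LYP-D3(BJ)/def2-SVP to M06-2X/def2-TZVP//B3LYP-D3(BJ)/def2-SVP raises the barrier, counted from the separated molecules, by 4.5 kcal/mol. Then, in electronic energy in the gas phase, the change from B3LYP-D3(BJ)/def2-SVP to PBE0-D3(BJ)/def2-SVP//B3LYP-D3(BJ)/def2-SVP lowers the barrier, counted from the separated molecules, by 2.3 kcal/mol.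

Where does the step lead? The path ends with a reaction energy of -35.1 kcal/mol in electronic energy between the minima at the two ends of the path at ωB97M-V/def2-TZVP//B3LYP-D3(BJ)/def2-SVP in the gas phase. The same path has a reaction energy of -30.0 kcal/mol in electronic energy between the minima at the two ends of the path at B3LYP-D3(BJ)/def2-SVP in the gas phase. The separated molecules give a reaction energy of -42.0 kcal/mol in electronic energy between the separate, relaxed molecules of the two sides at ωB97M-V/def2-TZVP//B3LYP-D3(BJ)/def2-SVP in the gas phase. The blind forecast of -16.0 kcal/mol for the reaction energy in electronic energy between the separate, relaxed molecules of the two sides at ωB97M-V/def2-TZVP//B3LYP-D3(BJ)/def2-SVP in the gas phase lies 26.0 kcal/mol over the calculated value.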